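The bonds to be made and broken, named by their atom labels, stand in the reaction as drawn: `C[Si](C)(C)C[C:5]1=[CH:2][C@H:8](C)[N:9]=[N:3][CH2:1]1>>C[Si](C)(C)C[C:5](/[CH:2]=[CH:8]/C)=[CH2:1].[N:3]#[N:9]`.

The step drawn here, read from left to right, is a retro-Diels-Alder loss of dinitrogen from a 3,6-dihydropyridazine to a diene.

Which bonds break? C8-N9 and C1-N3 break, the two ring bonds that tie the nitrogen pair to carbon. No new pair of atoms is joined: every other change lies between atoms already bonded in the reactant.

What becomes of the nitrogen pair? N3 and N9 are joined by a double bond in the six-membered ring, and they leave as dinitrogen, a separate molecule with a triple bond between them.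

What becomes of the carbon atoms? C8-C2 rises to a double bond, C5-C1 rises to a double bond, and C2-C5 drops to a single bond. The open chain is a diene with C1 as its methylene end.

What sits at the reacting atoms? C8 carries a hydrogen and a methyl group and is a stereocentre in the reactant. C2 carries one hydrogen and C1 two. C5 carries no hydrogen and bears the trimethylsilylmethyl group. The new double bond C8-C2 is drawn with the methyl group and C5 on opposite sides.

No structure was relaxed in a solvent model: each such model acts on the gas-phase geometries as they are; barriers are heights above the reactant at its lowest located minimum; barriers are told in electronic energy, at B3LYP-D3(BJ)/def2-SVP.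

From a conductor-like polarizable continuum model of acetonitrile to the SMD (solvation model based on density) continuum model of acetonitrile this step's barrier goes from 11.2 kcal/mol to 11.6 kcal/mol; that makes a shift of +0.4 kcal/mol.

In the class as counted, 345 steps, the shift of the barrier has +0.7 kcal/mol as its median and +0.5 kcal/mol to +0.9 kcal/mol as the span of eight in ten; this step belongs to those counted and lies below that span.

When a further step of the class is taken up, add 0.7 kcal/mol to the value in the conductor-like model of acetonitrile, and the result estimates that step's barrier in the SMD model of acetonitrile, the margin being 0.2 kcal/mol (so far does the span reach from its median); no error of a continuum model is in that margin, only the spread of the shift.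

For the step at hand, 11.2 kcal/mol plus 0.7 kcal/mol gives 11.9 kcal/mol, beside 11.6 kcal/mol computed in the SMD model of acetonitrile, a distance of 0.3 kcal/mol, outside the margin; without the 0.7 kcal/mol of the rule the gap is 0.4 kcal/mol.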